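Question: which bonds have to be made and broken, between which labelled atoms, in the step `CC(C)(C)OC(=O)[CH:3]=[N+:1]=[N-:5].Br[C:9]#[CH:2]>>CC(C)(C)OC(=O)[C@H:3]1[N:1]=[N:5][CH:2]=[C:9]1Br`?

As drawn, from left to right, this step is a 1,3-dipolar cycloaddition of a diazo compound to an alkyne.

C3-C9 and N5-C2 are the two bonds that have to be made, and no atom is parted from its neighbour. C3-N1 drops to a single bond, and C9-C2 drops to a double bond.

The first reactant, `CC(C)(C)OC(=O)[CH:3]=[N+:1]=[N-:5]`, is the tert-butyl ester of diazoacetic acid. Its C3 carries one hydrogen and the ester group and is double-bonded to N1. N1 bears a formal positive charge and is double-bonded to the terminal N5, which bears a formal negative charge. The other reactant, `[CH:2]#[C:9]Br`, is bromoacetylene, with bromine on C9 and hydrogen on C2.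

The product, `CC(C)(C)OC(=O)[C@H:3]1[N:1]=[N:5][CH:2]=[C:9]1Br`, is a five-membered ring with no formal charges, and its ring atoms run C3, N1, N5, C2, C9. The bromine-bearing C9 is the ring neighbour of C3, and the hydrogen-bearing C2 is the ring neighbour of N5. C3 has four different neighbours in the product: hydrogen, the ester group, N1 and C9. It is drawn as a stereocentre with a defined configuration.

One set of geometries, optimised at B3LYP-D3(BJ)/def2-SVP, serves both levels; a reaction energy is the difference between the separate, relaxed molecules of the two sides; all energies are electronic energies in the gas phase.

The reaction energy of this step is -46.1 kcal/mol at M06-2X/def2-TZVP, -51.8 kcal/mol at ωB97M-V/def2-TZVP, a shift of -5.7 kcal/mol.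

Over 479 counted steps of this class, the shift has its median at -5.3 kcal/mol; -6.2 kcal/mol to -4.4 kcal/mol holds eight of ten; this step, one of those counted, lies inside that span.

For a further step of this class, the estimate of the reaction energy at ωB97M-V/def2-TZVP is the value at M06-2X/def2-TZVP less 5.3 kcal/mol, give or take 0.9 kcal/mol (how far the span above reaches from its median); the margin tells how well the one level can stand in for the other in this class, not how accurate either is.

Worked on this step, -46.1 kcal/mol less 5.3 kcal/mol makes -51.4 kcal/mol, against -51.8 kcal/mol at ωB97M-V/def2-TZVP; the difference, 0.4 kcal/mol, is inside the margin.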